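How close can somebody come to the barrier and the transition-state bond lengths of this step from the drawing alone?

The forecaster could see the structures, the bonds that change, the level, the medium and the question, and it saw no number of the calculation. The step as drawn is `N#Cc1cc2c([nH]cc2[C@@H]2CC[C@H]([N:4](CCC[CH2:1][Br:2])CCC)C2)cc1>>[CH2:1]1CCC[N+:4]1([C@H]1CC[C@@H](c2c[nH]c3ccc(C#N)cc32)C1)CCC.[Br-:2]`. The drawing shows a displacement of bromide by an amine of the same chain, which closes a ring.

Look first at the reactant. N4 carries a propyl group, a cyclopentane ring and a chain whose terminal carbon is C1, and C1 bears Br2. The cyclopentane ring also bears an indole with a cyano group. Two bonds change: N4-C1 forms and C1-Br2 breaks. The product is a cation with a five-membered ring, and bromide is the second product.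

The forecaster reasoned that a neutral molecule would have to separate charge here. It argued that in the gas phase only the mutual attraction of the developing charges would stabilise them, and it reasoned that this would raise the barrier. The forecaster judged bromide a good leaving group and the nitrogen electron-rich, and it reasoned that these points and the tether would lower the barrier against a case with two molecules. It expected a small cost from a short chain that would force the attack angle away from linear. The forecaster expected a late transition state, because it thought the system would need considerable ionic character before the product ion pair became favourable. It expected the carbon-bromine bond to be strongly stretched and the new nitrogen-carbon bond to be well advanced.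

Now for the energies. Both geometries and energies come from a neural network potential, OrbMol v2. Counting starts at the starting minimum, in gas-phase electronic energy. The balance of the step comes out as a reaction energy of 6.7 kcal/mol, from one end of the path to the other, with the products still together as an ion pair. The climb comes out as a barrier of 25.6 kcal/mol. The blind forecast of 21.0 kcal/mol for the barrier lies 4.6 kcal/mol under the calculated value. The path was followed from one initial conformer.

The geometry comes next, with C1-Br2 at 1.96 Å at the path's start and C1-Br2 at 2.55 Å in the transition structure. The guess of 2.55 Å for C1-Br2 is exactly the calculated value.

The bond orders are Wiberg values, by GFN2-xTB. The two changing bonds show a bond order of 0.31 for N4-C1 in the transition state and a bond order of 0.54 for C1-Br2.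

The forming bond appears in the calculation with N4-C1 of length 1.54 Å at the path's product end, next to N4-C1 at 2.11 Å in the transition state. The guess of 2.08 Å for N4-C1 is 0.03 Å shorter than the calculated value. The potential was trained to match ωB97M-V/def2-TZVPD. The reaction energy is uphill only because nothing solvates the ions in the gas phase: in a polar solvent such a ring closure runs downhill, to the ammonium salt.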